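Student: What exactly changes at the sulfur and the silicon in this step?

Tutor: Let us read the groups at the reacting atoms straight off the drawing: `FC(F)(F)c1cccc(C[S@H+:1][SiH2-:4])c1>>FC(F)(F)c1cccc(C[S:1][SiH3:4])c1`. As drawn, from left to right, this step is a shift of a hydrogen from sulfur to silicon in the Lewis adduct of a silylene with a single thiol molecule, the second half of the insertion into the S-H bond, computed in the gas phase. Take the left side to begin with. The reactant is a single molecule with two formal charges, a plus on S1 and a minus on Si4, and it is neutral overall. S1 has three partners: Si4, H1 and a methylene carbon. That methylene carbon links S1 to a benzene ring, and the same ring carries a trifluoromethyl group in the meta position to it. Si4 also has three partners: S1 and two hydrogens that stand unlabelled in the drawing. Now the right side. The product is a neutral sulfide with formal charges on none of its atoms. Here S1 has two partners, the methylene carbon and Si4. Si4 has four partners: S1, the former H1 and the two unnamed hydrogens. Between the two sides, Si4-H1 is the new bond and S1-H1 is gone.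

Electronic energies in the gas phase are used throughout; one set of geometries, optimised at B3LYP-D3(BJ)/def2-SVP, serves both levels; each reaction energy is taken between the reactant and the product, each at its lowest located minimum. The reaction energy of this step is -44.6 kcal/mol at B3LYP-D3(BJ)/def2-SVP, -45.6 kcal/mol at ωB97M-V/def2-TZVP, a shift of -1.0 kcal/mol. Within the class, over 141 counted steps, shifts run from -2.5 kcal/mol to -0.9 kcal/mol in eight cases of ten, with a median of -1.7 kcal/mol; this step, one of those counted, lies inside that span. For a further step in this class, take 1.7 kcal/mol off its reaction energy at B3LYP-D3(BJ)/def2-SVP to estimate the one at ωB97M-V/def2-TZVP, usually to within 0.8 kcal/mol (how far that span reaches from its median); that margin is on the change of level alone. This step by the rule: -44.6 kcal/mol less 1.7 kcal/mol comes to -46.3 kcal/mol; the value computed at ωB97M-V/def2-TZVP is -45.6 kcal/mol, 0.7 kcal/mol away, inside the margin; if the 1.7 kcal/mol is left out, the gap comes to 1.0 kcal/mol.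

How often such an estimate holds was counted on some computed cases of the class; for further cases it may hold less often.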